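`c1cc[c:5]([N+:1]#[C-:3])c(C2OCCO2)c1`

C5-C3 has to form and C5-N1 has to break: those are the two bond changes on which everything here rests, and before any number is admitted it is worth pinning down what they mean in the drawn molecules. The reaction as drawn is `c1cc[c:5]([N+:1]#[C-:3])c(C2OCCO2)c1>>c1cc[c:5]([C:3]#[N:1])c(C2OCCO2)c1`.

The step drawn here, read from left to right, is a rearrangement of an isocyanide to a nitrile.

What can be read off the two sides with no calculation at all? On the left, the benzene carbon C5 is bonded to N1, which carries a formal plus charge, while the terminal atom C3 carries a formal minus charge. On the right, C5 is bonded to C3, N1 is the terminal atom, and neither carries a formal charge. N1 and C3 stay joined to each other on both sides, by a triple bond as drawn. So the pair of atoms stays attached to the ring at C5 and exchanges which of its ends is bonded there. A ring of five atoms, two of them oxygen, is attached to the neighbouring benzene carbon, and it is drawn the same on both sides.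

The drawing settles nothing beyond this, and several things stay open. How high is the barrier? Where along the path does the transition state lie? Do C5-C3 and C5-N1 change together or one after the other? How many stages does the path have?

Before any of these can be answered, the terms need fixing. Barriers are counted from the minimum at the reactant end of the path; unless something else is named they are given in electronic energy, in the gas phase, at B3LYP-D3(BJ)/def2-SVP. Likewise, by bond order is meant the Wiberg bond order in the IAO basis.

What has to be watched along the path is the pair of distances from C5, one to C3 and one to N1, with the bond order of each. Take a point on the climb. At 24% of the stretch of the path in which the bonds change the electronic energy at B3LYP-D3(BJ)/def2-SVP in the gas phase is 30.4 kcal/mol above the minimum at the reactant end of the path, with C5-C3 at 2.05 Å (bond order 0.18), C5-N1 at 1.48 Å (0.87).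

Now the summit: where does it stand? The transition state lies at 63% of the stretch of the path in which the bonds change. And how do the atoms around C5 stand at that place? At 63% of the stretch of the path in which the bonds change the electronic energy at B3LYP-D3(BJ)/def2-SVP in the gas phase is 42.2 kcal/mol above the minimum at the reactant end of the path, with C5-C3 at 1.64 Å (bond order 0.68), C5-N1 at 1.78 Å (0.45). Does that place lie near the start of the bond changes or near their finish? Judged by how far the bond changes have come, the transition state is late.

How high, then, is the barrier? A sceptic wants more than one method behind such a number. The climb comes out as a 42.2 kcal/mol barrier in electronic energy above the minimum at the reactant end of the path at B3LYP-D3(BJ)/def2-SVP in the gas phase. The same climb comes out as a 37.3 kcal/mol barrier in electronic energy above the minimum at the reactant end of the path at ωB97M-V/def2-TZVP//B3LYP-D3(BJ)/def2-SVP in the gas phase.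

Then the question of order. Each bond has its own midpoint along the stretch, and the two can be set side by side. C5-C3 is half changed at 54% of the stretch of the path in which the bonds change, and C5-N1 is half changed at 57% of that stretch.

And the stages? The path has a single stage.

One more look at C5, beyond the summit: how do its two distances stand there? At 97% of the stretch of the path in which the bonds change the electronic energy at B3LYP-D3(BJ)/def2-SVP in the gas phase is 21.7 kcal/mol above the minimum at the reactant end of the path, with C5-C3 at 1.49 Å (bond order 0.99), C5-N1 at 2.20 Å (0.05). The point at 97% of that stretch is not the path's end: its energy stands 40.8 kcal/mol above the minimum at the product end of the path. The calculation gives a -19.1 kcal/mol reaction energy in electronic energy between the minima at the two ends of the path at B3LYP-D3(BJ)/def2-SVP in the gas phase.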